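In `O=Cc1ccc([C:2]#[N+:3][S-:1])cc1.CO[CH:7]=[CH2:9]>>CO[C@H:7]1[C:2](c2ccc(C=O)cc2)=[N:3][S:1][CH2:9]1`, the bonds to be made are C2-C7 and S1-C9, while C2-N3 is drawn triple on the left and double on the right, and C7-C9 drops to a single bond. The step drawn here, read from left to right, is a 1,3-dipolar cycloaddition of a nitrile sulfide to an alkene. One molecule, `O=Cc1ccc([C:2]#[N+:3][S-:1])cc1`, is a benzene ring with two groups para to each other: a formyl group and the nitrile sulfide unit. In that unit C2 stands on the ring, N3 carries a formal positive charge and the terminal S1 a formal negative charge. The other molecule, `[CH2:9]=[CH:7]OC`, is methyl vinyl ether: C7 is the alkene carbon that bears the methoxy group and one hydrogen, and C9 is the methylene end. The new bond C2-C7 joins the carbon bearing the aryl group to the carbon bearing the methoxy group, and the sulfur atom S1 is bonded to the methylene carbon C9. The product, `CO[C@@H:7]1[CH2:9][S:1][N:3]=[C:2]1c1ccc(C=O)cc1`, contains a five-membered ring of three carbons, one nitrogen and one sulfur, with the nitrogen and sulfur bonded to each other, and it is drawn with no formal charges. In it, C7 is a stereocentre with one configuration drawn, its four substituents being hydrogen, the methoxy group, C2 and C9. Every barrier here is an electronic energy at B3LYP-D3(BJ)/def2-SVP; the zero of every barrier is the separated molecules; no structure was relaxed in a solvent model: each such model acts on the gas-phase geometries as they are. The barrier of this step is 7.6 kcal/mol in the gas phase, 10.7 kcal/mol in a conductor-like polarizable continuum model of acetonitrile: a change of +3.1 kcal/mol. Across the 570 steps counted in this class, this change of medium moves the barrier by +2.6 kcal/mol in the median; +1.7 kcal/mol to +4.4 kcal/mol covers eight of ten steps; this step, itself counted, lies within that span. With a further step of the class in view, the class's rule gives that step's barrier in the conductor-like model of acetonitrile as the one in the gas phase plus 2.6 kcal/mol, in most cases within 1.8 kcal/mol, the farthest that the span runs from its median; what the margin covers is the shift's spread among the counted steps, not a model's error; more than half of the median shift is margin here (1.8 kcal/mol of 2.6 kcal/mol): the direction carries to a further step, the size much less so. Carried out on this step, the rule gives 7.6 kcal/mol plus 2.6 kcal/mol, that is 10.2 kcal/mol; the calculation in the conductor-like model of acetonitrile gives 10.7 kcal/mol, so that 0.5 kcal/mol lies between the two, inside the margin; with nothing added the gap would be 3.1 kcal/mol.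

How often such an estimate holds was counted on some computed cases of the class; for further cases it may hold less often.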